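Which groups sit on the reacting atoms in `Fc1c(F)c(F)c([N:7]=[N+:5]=[N-:2])c(F)c1F.FC(F)(F)[C:3]#[CH:9]>>Fc1c(F)c(F)c(-[n:7]2[n:5][n:2][cH:9][c:3]2C(F)(F)F)c(F)c1F`? N7 carries a pentafluorophenyl group, a benzene ring with fluorine on each of its five remaining carbons. C3 carries a trifluoromethyl group, and C9 carries one hydrogen. N2 is the terminal nitrogen of the unbranched chain N7, N5, N2 and carries no further group.

As drawn, from left to right, this step is a 1,3-dipolar cycloaddition of an azide to an alkyne.

What stands on each side? The left side holds two separate molecules. The azide `[N-:2]=[N+:5]=[N:7]c1c(F)c(F)c(F)c(F)c1F` is pentafluorophenyl azide, with a formal plus charge on N5 and a formal minus charge on N2. The alkyne `[CH:9]#[C:3]C(F)(F)F` is a terminal alkyne, with a triple bond drawn between C3 and C9. The right side holds one molecule, `Fc1c(F)c(F)c(-[n:7]2[n:5][n:2][cH:9][c:3]2C(F)(F)F)c(F)c1F`, a triazole with no formal charges. Its five-membered ring runs N7, N5, N2, C9, C3 and back to N7, with three nitrogens and two carbons.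

Which bonds are new on the product side? Two bonds form: N7-C3 and N2-C9. Each joins an end of the azide chain to an end of the alkyne.

Which bonds are gone? No link between two atoms is gone as drawn. C3-C9, the triple bond of the alkyne, is a ring bond of the triazole, and N5-N2 is a ring bond there too.

Which way round do the two molecules join? C3, with its trifluoromethyl group, is bonded to N7, with its pentafluorophenyl group, and C9, with its hydrogen, is bonded to N2.

The two levels differ in how the energy is computed, not in the structures: the geometries are those of B3LYP-D3(BJ)/def2-SVP; reaction energies are differences between the separate, relaxed molecules of the two sides; electronic energies in the gas phase are used throughout.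

This step's reaction energy is -69.1 kcal/mol at M06-2X/def2-TZVP and -73.9 kcal/mol at ωB97M-V/def2-TZVP, a shift of -4.8 kcal/mol.

Within the class, over 427 counted steps, shifts run from -4.5 kcal/mol to -3.1 kcal/mol in eight cases of ten, with a median of -3.5 kcal/mol; this step, one of those counted, lies under that span.

As to a further step of the class, take 3.5 kcal/mol off its reaction energy at M06-2X/def2-TZVP to estimate the one at ωB97M-V/def2-TZVP, allowing 1.0 kcal/mol (how far that span reaches from its median); that margin is on the change of level alone.

Worked on this step, -69.1 kcal/mol less 3.5 kcal/mol makes -72.6 kcal/mol; at ωB97M-V/def2-TZVP the calculation gives -73.9 kcal/mol; the difference, 1.3 kcal/mol, is outside the margin.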